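Two bonds form in `Br/[CH:5]=[CH:1]/[CH:8]=[CH2:6].COC(=O)[C:7](CO)=[CH2:4]>>COC(=O)[C@@:7]1(CO)[C@H:5](Br)[CH:1]=[CH:8][CH2:6][CH2:4]1`: C6-C4 closes one end of the new ring and C5-C7 closes the other. No bond is drawn as breaking outright. C1-C5 drops to a single bond, C6-C8 drops to a single bond, C4-C7 drops to a single bond, and C8-C1 rises to a double bond. Reading the structures: C5 carries the bromine, C7 carries the ester group and the hydroxymethyl group, and C4 and C6 are methylene ends. In the drawn product these four carbons, with C1 and C8, make a six-membered ring, and C5 and C7 are neighbours in it.

The step drawn here, read from left to right, is a Diels-Alder reaction.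

The saddle point in these notes is the exo one, s-cis at the carbonyl group on C7, and its reacting atoms form a ring of six atoms. It and the minima on both sides were optimised at B3LYP-D3(BJ)/def2-SVP in gas phase. Three further levels are single points on those structures: B3LYP-D3(BJ)/6-31G(d), B3LYP/6-31G(d) and PBE0-D3(BJ)/def2-SVP.

What I want to pin down: how high is the barrier at each of these levels? How far does each one stand from the value at the geometry's own level? And what reaction energy goes with each level?

Ground rules for everything below: the level is B3LYP-D3(BJ)/def2-SVP in the gas phase, the energies are given in electronic energy and a barrier is counted from the separated molecules, unless something else is named.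

Shifts come first, each taken from the geometry's own level. With B3LYP-D3(BJ)/def2-SVP as the reference, B3LYP-D3(BJ)/6-31G(d)//B3LYP-D3(BJ)/def2-SVP moves the barrier, counted from the separated molecules, by no more than 0.5 kcal/mol, in electronic energy in the gas phase: the two values count as about the same. Next in line, with B3LYP-D3(BJ)/def2-SVP as the reference, B3LYP/6-31G(d)//B3LYP-D3(BJ)/def2-SVP gives a barrier, counted from the separated molecules, that is 13.9 kcal/mol higher, in electronic energy in the gas phase. Third of the three, with B3LYP-D3(BJ)/def2-SVP as the reference, PBE0-D3(BJ)/def2-SVP//B3LYP-D3(BJ)/def2-SVP gives a barrier, counted from the separated molecules, that is 1.4 kcal/mol lower, in electronic energy in the gas phase.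

Now the barriers themselves, in that order of levels. The reference value is a barrier that comes to 9.0 kcal/mol above the separated molecules, in electronic energy at B3LYP-D3(BJ)/def2-SVP in the gas phase. For the first single point, the calculation gives a barrier that comes to 9.5 kcal/mol above the separated molecules, in electronic energy at B3LYP-D3(BJ)/6-31G(d)//B3LYP-D3(BJ)/def2-SVP in the gas phase. The second single point has a barrier that comes to 22.9 kcal/mol above the separated molecules, in electronic energy at B3LYP/6-31G(d)//B3LYP-D3(BJ)/def2-SVP in the gas phase. The third single point has a barrier that comes to 7.6 kcal/mol above the separated molecules, in electronic energy at PBE0-D3(BJ)/def2-SVP//B3LYP-D3(BJ)/def2-SVP in the gas phase.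

On to the two ends of the step, the drawn product against the two starting molecules, in the same order. The reference level has a -47.5 kcal/mol reaction energy between the separate, relaxed molecules of the two sides, in electronic energy at B3LYP-D3(BJ)/def2-SVP in the gas phase. The first single point carries a -46.8 kcal/mol reaction energy between the separate, relaxed molecules of the two sides, in electronic energy at B3LYP-D3(BJ)/6-31G(d)//B3LYP-D3(BJ)/def2-SVP in the gas phase. The second carries a -34.5 kcal/mol reaction energy between the separate, relaxed molecules of the two sides, in electronic energy at B3LYP/6-31G(d)//B3LYP-D3(BJ)/def2-SVP in the gas phase. The third carries a -56.9 kcal/mol reaction energy between the separate, relaxed molecules of the two sides, in electronic energy at PBE0-D3(BJ)/def2-SVP//B3LYP-D3(BJ)/def2-SVP in the gas phase. Outside that comparison, ωB97M-V/def2-TZVP, which benchmarks usually find more accurate, gives this step a barrier of 17.9 kcal/mol and a reaction energy of -47.8 kcal/mol on the same geometries.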